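`CC(C)C[CH2:5][S:4][S@@:8](C(C)C)=[O:6]`

The ring to watch has five atoms, C5, S4, S8, O6 and H5, and all but the hydrogen stand labelled in this reaction: `CC(C)C[CH2:5][S:4][S@@:8](C(C)C)=[O:6]>>CC(C)C[CH:5]=[S:4].CC(C)[S:8][OH:6]`. As drawn, from left to right, this step is a syn elimination of a thiosulfinate over five centres, giving a thiocarbonyl compound and a sulfenic acid.

Follow the hydrogen round the ring. H5 sits on C5 on the left and on O6 on the right, so the H5-C5 bond breaks and the H5-O6 bond forms. The S4-S8 bond, the link between the two sulfurs, breaks as well, and the molecule comes apart into two products. C5-S4 rises to a double bond, which is the new thiocarbonyl group, and S8-O6 drops to a single bond, which leaves the sulfenic acid.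

Anyone planning around this step wants one number: how high is the barrier? That question hides others. From which point is the climb counted? How far does the number move when the method changes and the structures stay as they are? And what does a solvent around the molecule do to it?

Here the level is ωB97M-V/def2-TZVP//B3LYP-D3(BJ)/def2-SVP in the gas phase, energies are told in electronic energy and a barrier is measured from the reactant at its lowest located minimum, save where something else is named. On that footing the step carries a barrier of 27.4 kcal/mol in electronic energy above the reactant at its lowest located minimum at ωB97M-V/def2-TZVP//B3LYP-D3(BJ)/def2-SVP in the gas phase.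

The path of the reaction begins at a minimum of its own, which need not be the reactant's lowest one. Counted from there, the same saddle point carries a barrier of 27.7 kcal/mol in electronic energy above the minimum at the reactant end of the path at ωB97M-V/def2-TZVP//B3LYP-D3(BJ)/def2-SVP in the gas phase.

Next comes the method. Nothing in the structures moves here: the saddle point and the minima stay as optimised, and only the energy is worked out anew. On the geometries optimised at B3LYP-D3(BJ)/def2-SVP, the saddle point's and those of the minima on both sides, the barrier in electronic energy above the reactant at its lowest located minimum in the gas phase comes to 17.6 kcal/mol at B3LYP-D3(BJ)/def2-SVP, 21.1 kcal/mol at B3LYP-D3(BJ)/6-31G(d), 21.9 kcal/mol at M06-2X/6-31G(d), 25.9 kcal/mol at M06-2X/def2-TZVP and 27.4 kcal/mol at ωB97M-V/def2-TZVP.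

Set beside the level of the geometries, three of those values can be read as shifts. First, set against B3LYP-D3(BJ)/def2-SVP, B3LYP-D3(BJ)/6-31G(d)//B3LYP-D3(BJ)/def2-SVP raises the barrier, counted from the reactant at its lowest located minimum, by 3.5 kcal/mol; both barriers are in electronic energy in the gas phase. Next, set against B3LYP-D3(BJ)/def2-SVP, M06-2X/6-31G(d)//B3LYP-D3(BJ)/def2-SVP raises the barrier, counted from the reactant at its lowest located minimum, by 4.3 kcal/mol; both barriers are in electronic energy in the gas phase. Finally, set against B3LYP-D3(BJ)/def2-SVP, M06-2X/def2-TZVP//B3LYP-D3(BJ)/def2-SVP raises the barrier, counted from the reactant at its lowest located minimum, by 8.3 kcal/mol; both barriers are in electronic energy in the gas phase.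

That leaves the surroundings. At B3LYP-D3(BJ)/def2-SVP, in electronic energy, a conductor-like polarizable continuum model of acetonitrile in place of the gas phase raises the barrier, counted from the reactant at its lowest located minimum, by 1.2 kcal/mol. With the second model, at B3LYP-D3(BJ)/def2-SVP, in electronic energy, the SMD (solvation model based on density) continuum model of acetonitrile in place of the gas phase moves the barrier, counted from the reactant at its lowest located minimum, by 0.5 kcal/mol: the two values count as about the same. Turning to the second solvent, at B3LYP-D3(BJ)/def2-SVP, in electronic energy, a conductor-like polarizable continuum model of toluene in place of the gas phase moves the barrier, counted from the reactant at its lowest located minimum, by 0.6 kcal/mol: the two values count as about the same. With its second model, at B3LYP-D3(BJ)/def2-SVP, in electronic energy, the SMD (solvation model based on density) continuum model of toluene in place of the gas phase moves the barrier, counted from the reactant at its lowest located minimum, by 0.0 kcal/mol: the two values count as about the same.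

And where does the step lead, once the thiocarbonyl compound and the sulfenic acid have formed? The path shows a reaction energy that comes to 7.5 kcal/mol in electronic energy between the minima at the two ends of the path at B3LYP-D3(BJ)/def2-SVP in the gas phase. The step ends with a reaction energy that comes to 16.7 kcal/mol in electronic energy between the minima at the two ends of the path at ωB97M-V/def2-TZVP//B3LYP-D3(BJ)/def2-SVP in the gas phase.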